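At the reactant end of the path two separate molecules stand, the diazo compound `[CH2:6]=[N+:5]=[N-:9]` and the alkyne `C[C:4]#[C:8]C1CCCC1`, and the whole change to be followed is `[CH2:6]=[N+:5]=[N-:9].C[C:4]#[C:8]C1CCCC1>>C[C:4]1=[C:8](C2CCCC2)[CH2:6][N:5]=[N:9]1`. The step drawn here, read from left to right, is a 1,3-dipolar cycloaddition of a diazo compound to an alkyne.

In the diazo compound a chain of three atoms runs from the methylene carbon C6 through N5, which bears the formal positive charge, to N9, which bears the formal negative charge. The alkyne has its triple bond between C4 and C8; C4 carries a methyl group and C8 carries the cyclopentyl group, and neither of these two carbons carries a hydrogen. The labels fix the pairing. C6 finds its new partner in C8, the carbon with the cyclopentyl group, and N9 finds its new partner in C4, the carbon with the methyl group. Two bonds form, C6-C8 and N9-C4, and N5 takes on no new partner. C6-N5 drops to a single bond. In the drawn product `C[C:4]1=[C:8](C2CCCC2)[CH2:6][N:5]=[N:9]1` a new ring closes through C4, C8, C6, N5 and N9, with a double bond between C4 and C8 and another between N5 and N9, and no formal charge remains on any atom.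

The account of the path needs two conventions. Throughout, energies are given in electronic energy at B3LYP-D3(BJ)/def2-SVP in the gas phase and a barrier is counted from the complex of the two partners, unless something else is named. Further, bond orders are Wiberg bond orders in the IAO basis and charges are IAO charges.

The bonds to watch are C6-C8 and N9-C4. 4% of the way along the stretch of the path in which the bonds change, the electronic energy at B3LYP-D3(BJ)/def2-SVP in the gas phase lies 14.2 kcal/mol above the complex of the two partners; C6-C8 measures 2.58 Å (bond order 0.07), N9-C4 measures 2.61 Å (0.06).

Where does the transition state lie? 30% of the stretch of the path in which the bonds change lies before the transition state. How high is the barrier? The calculation gives a 20.9 kcal/mol barrier at B3LYP-D3(BJ)/def2-SVP in the gas phase, in electronic energy, above the complex of the two partners. Beside it stands a 23.1 kcal/mol barrier at ωB97M-V/def2-TZVP//B3LYP-D3(BJ)/def2-SVP in the gas phase, in electronic energy, above the complex of the two partners. Is the transition state early or late? Judged by how far the bond changes have come at the transition state, 26% on average (under 40% early, over 60% late), the transition state is early; the per cent of the stretch says where it lies on the way, which is another measure. The path has a single stage.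

At the saddle point the bonds to read are again C6-C8 and N9-C4. 30% of the way along the stretch of the path in which the bonds change, the electronic energy at B3LYP-D3(BJ)/def2-SVP in the gas phase lies 20.9 kcal/mol above the complex of the two partners; C6-C8 measures 2.25 Å (bond order 0.31), N9-C4 measures 2.35 Å (0.24). The path goes on beyond the point at 30% of that stretch: the energy there is still 68.8 kcal/mol above the minimum at the product end of the path. The calculation assigns the step a -47.9 kcal/mol reaction energy at B3LYP-D3(BJ)/def2-SVP in the gas phase, in electronic energy, between the minima at the two ends of the path.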